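Drawn as `C[C:1](C)=[C:9](N)/[CH:8]=[C:4](\C)N>>C[C:1]1(C)[C:9](N)=[CH:8][C:4]1(C)N`, the step has one bond to make, C4-C1, and none to break outright. The other changes lie within the chain of four carbon atoms: C9-C1 drops to a single bond, C4-C8 drops to a single bond, and C9-C8 rises to a double bond. C1 carries two methyl groups, C9 an amino group, C8 a hydrogen atom, and C4 a methyl group and an amino group. In the drawn product, C1, C9, C8 and C4 make up a four-membered ring. C1 and C4 both end up as ring atoms with four neighbours each and no double bond, while the amino group on C9 stands on the new double bond to C8. At the saddle point, the reacting atoms form a ring of four atoms. The saddle point and the minima on both sides were optimised at B3LYP-D3(BJ)/def2-SVP in the gas phase. How high does the saddle point stand above the open chain, what separates the two minima, and how far do these numbers differ from level to level?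

To begin with the geometry's own level, energies are given in electronic energy at B3LYP-D3(BJ)/def2-SVP in the gas phase, unless something else is named, and a barrier is counted from the minimum at the reactant end of the path. The ring closure costs a 35.0 kcal/mol barrier in electronic energy above the minimum at the reactant end of the path at B3LYP-D3(BJ)/def2-SVP in the gas phase. The two ends are separated by a 12.1 kcal/mol reaction energy in electronic energy between the minima at the two ends of the path at B3LYP-D3(BJ)/def2-SVP in the gas phase.

Three further levels now come in, each a single point on those same geometries, taken one functional after another. The first keeps the basis set of the geometry's own level and leaves out the dispersion term. The saddle point now stands at a 36.5 kcal/mol barrier in electronic energy above the minimum at the reactant end of the path at B3LYP/def2-SVP//B3LYP-D3(BJ)/def2-SVP in the gas phase. For the two ends, the calculation has a 13.2 kcal/mol reaction energy in electronic energy between the minima at the two ends of the path at B3LYP/def2-SVP//B3LYP-D3(BJ)/def2-SVP in the gas phase. At B3LYP-D3(BJ)/def2-SVP, in electronic energy, the D3(BJ) dispersion term lowers the barrier, counted from the minimum at the reactant end of the path, by 1.5 kcal/mol.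

The next level replaces both the functional and the basis set. The ring closure here costs a 38.5 kcal/mol barrier in electronic energy above the minimum at the reactant end of the path at M06-2X/def2-TZVP//B3LYP-D3(BJ)/def2-SVP in the gas phase. The two ends are separated by an 11.0 kcal/mol reaction energy in electronic energy between the minima at the two ends of the path at M06-2X/def2-TZVP//B3LYP-D3(BJ)/def2-SVP in the gas phase. Set against B3LYP-D3(BJ)/def2-SVP, M06-2X/def2-TZVP//B3LYP-D3(BJ)/def2-SVP raises the barrier, counted from the minimum at the reactant end of the path, by 3.5 kcal/mol, both in electronic energy in the gas phase.

The last level has another functional again and shares its basis set with the one just named. The saddle point stands at a 36.9 kcal/mol barrier in electronic energy above the minimum at the reactant end of the path at ωB97M-V/def2-TZVP//B3LYP-D3(BJ)/def2-SVP in the gas phase. Between the two ends lies an 8.5 kcal/mol reaction energy in electronic energy between the minima at the two ends of the path at ωB97M-V/def2-TZVP//B3LYP-D3(BJ)/def2-SVP in the gas phase. Set against B3LYP-D3(BJ)/def2-SVP, ωB97M-V/def2-TZVP//B3LYP-D3(BJ)/def2-SVP raises the barrier, counted from the minimum at the reactant end of the path, by 2.0 kcal/mol, both in electronic energy in the gas phase.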